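`COC(OC)/[C:4](=[CH:1]/[CH-:7][N+:8]#[C:5]C)[CH3:2]`

Both reactions share one core: C5, N8, C7, C1, C4, C2 and H2 do the same job in each. Here is the dimethoxymethyl member as drawn: `COC(OC)/[C:4](=[CH:1]/[CH-:7][N+:8]#[C:5]C)[CH3:2]>>COC(OC)[C:4](/[CH:1]=[CH:7]\[N:8]=[CH:5]\C)=[CH2:2]`. And here is the 3-furyl member: `C[C:5]#[N+:8][CH-:7]/[CH:1]=[C:4](/c1ccoc1)[CH3:2]>>C/[CH:5]=[N:8]/[CH:7]=[CH:1]\[C:4](c1ccoc1)=[CH2:2]`. I read the drawing. H2 sits on C2, a methyl carbon. H2-C5 forms and H2-C2 breaks. C2-C4 rises to a double bond. C4-C1 drops to a single bond. C1-C7 rises to a double bond. C5-N8 drops from a triple to a double bond. One hydrogen moves, and the chain rearranges around it.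

Now the change. The group on C4 differs: dimethoxymethyl in one member, 3-furyl in the other. The group stands on C4, one bond from C2, the atom that loses H2. What does this do to the barrier? And what do the two transition states look like?

I need the energy convention now. What follows is electronic energy at ωB97M-V/def2-TZVP on geometries from B3LYP-D3(BJ)/def2-SVP in the gas phase, with each barrier counted from the minimum at the reactant end of the path, wherever nothing else is named. Now the barrier itself. In the calculation, from the dimethoxymethyl member to the 3-furyl member the barrier in electronic energy above the minimum at the reactant end of the path at ωB97M-V/def2-TZVP//B3LYP-D3(BJ)/def2-SVP in the gas phase goes down by 1.2 kcal/mol, from 14.1 kcal/mol to 12.9 kcal/mol.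

On to the transition states. I need one definition here. By bond order is meant the Wiberg bond order in the IAO basis, at B3LYP-D3(BJ)/def2-SVP. C2 is the neighbour of C4. The bond to ask about next is H2-C2, with H2-C5 beside it. How long is each? H2-C5 at the transition state of the dimethoxymethyl member, 1.42 Å, is longer than H2-C2, 1.31 Å. H2-C2 at the transition state of the 3-furyl member, 1.30 Å, is shorter than H2-C5, 1.43 Å. Side by side, the two members are about the same in the H2-C5 distance, the H2-C2 distance, the mean share of their change in bond order that the two forming and breaking bonds have made and the synchronicity, all at the transition state.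

How far has each bond come within one member? At the transition state of the dimethoxymethyl member, H2-C2 and H2-C5 are about equally far along. At the transition state of the 3-furyl member, H2-C2 and H2-C5 are about equally far along. Where on the path does the saddle point sit? The transition state is central in both members.

Where does the step end? By the computed energies, the reaction energy in electronic energy between the minima at the two ends of the path at ωB97M-V/def2-TZVP//B3LYP-D3(BJ)/def2-SVP in the gas phase for the dimethoxymethyl member, -22.7 kcal/mol, and that for the 3-furyl member, -23.0 kcal/mol, are about the same.

One more pair of barriers remains, and I check it now. The optimised structures give a barrier for the dimethoxymethyl member of 11.8 kcal/mol in electronic energy above the minimum at the reactant end of the path at B3LYP-D3(BJ)/def2-SVP in the gas phase. Next to it stands a barrier for the 3-furyl member of 11.4 kcal/mol in electronic energy above the minimum at the reactant end of the path at B3LYP-D3(BJ)/def2-SVP in the gas phase.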